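`FC(F)(F)[C:5]#[N+:2][O-:3].O=C1CCC[CH:4]=[C:9]1F>>O=C1CCC[C@H:4]2[O:3][N:2]=[C:5](C(F)(F)F)[C@@:9]12F`

`FC(F)(F)[C:5]#[N+:2][O-:3].C[C:9]1=[CH:4]CCCC1=O>>C[C@:9]12C(=O)CCC[C@H:4]1[O:3][N:2]=[C:5]2C(F)(F)F`

Read from left to right, both reactions drawn here are of one class: each is a 1,3-dipolar cycloaddition of a nitrile oxide to an alkene.

The single change between the two drawings is the group on C9: a fluorine atom in the fluoro member, a methyl group in the methyl member. Everything else is common to the pair. One partner is a nitrile oxide with a trifluoromethyl group on C5, drawn with a triple bond between C5 and N2, a positive charge on N2 and a negative charge on O3. The other partner is a cyclohexenone: a six-membered ring holding a ketone and a C9-C4 double bond. C9 is joined directly to the ketone carbon, and C4 carries one hydrogen. In each member two bonds form, C5-C9 and O3-C4, and no bond is broken outright. C9-C4 drops to a single bond, and C5-N2 is drawn as a double bond in the product, where the charges on N2 and O3 are gone. The varied group sits directly on a reacting atom: C9 takes the new bond to C5 and keeps its group. Each product has a new five-membered ring of O3, N2, C5, C9 and C4, an isoxazoline, fused to the six-membered ketone ring along C9-C4. The trifluoromethyl group stays on C5, and the ketone stands next to C9.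

Two barriers that lie 1.0 kcal/mol or less apart count as too close to call; the numbers compared are electronic energies in the gas phase; one set of geometries, from B3LYP-D3(BJ)/def2-SVP, serves both levels; the two barriers have one kind of zero: the separated molecules.

At B3LYP-D3(BJ)/def2-SVP, the fluoro member has a barrier of 8.3 kcal/mol and the methyl member one of 6.1 kcal/mol; the methyl member's is the lower by 2.2 kcal/mol.

The fluoro member comes to a barrier of 12.7 kcal/mol at ωB97M-V/def2-TZVP, the methyl member to one of 11.3 kcal/mol, a gap of 1.4 kcal/mol with the methyl member as the lower.

Between B3LYP-D3(BJ)/def2-SVP and ωB97M-V/def2-TZVP the two barriers move by +4.4 kcal/mol (the fluoro member) and +5.2 kcal/mol (the methyl member): the gap (the methyl member's barrier less the fluoro member's) goes from -2.2 kcal/mol to -1.4 kcal/mol and so moves by 0.8 kcal/mol.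

Across 781 counted pairs of 884 reactions in this class, a single barrier moves by a median of 4.8 kcal/mol, the gap of a pair by a median of 0.3 kcal/mol, signs left aside; eight of ten gaps keep within 0.6 kcal/mol; where the gap is called at B3LYP-D3(BJ)/def2-SVP, in 445 pairs, the order holds at ωB97M-V/def2-TZVP in 409, turns in none and is too close to call in 36; this pair is among those counted.

Turning to a further pair of the class, the gap at ωB97M-V/def2-TZVP is estimated as the gap at B3LYP-D3(BJ)/def2-SVP, plus or minus 0.6 kcal/mol in eight cases of ten; a single barrier is another matter: its median move, 4.8 kcal/mol, is at least twice the gap's, 0.3 kcal/mol; what is counted is how the change of level carries through a pair, not the error of either level.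

For this pair the gap's move is 0.8 kcal/mol: beyond the 0.6 kcal/mol of eight in ten; and the order stands: the lower barrier is the methyl member's at B3LYP-D3(BJ)/def2-SVP and at ωB97M-V/def2-TZVP.

How often such an estimate holds was counted on some computed cases of the class; for further cases it may hold less often.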